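Question: estimate the barrier of this rearrangement from its class of reactions, and say how far the estimate lies from the calculation.

What can be said about this barrier before anything is computed for this molecule? The answer begins with the drawings. The reactant is `[H]/N=C\[N:1](C)[O:2][CH:7]=C`. In it the nitrogen N1 carries three substituents: a methyl group, the carbon of an imine unit, and the oxygen O2. O2 in turn is bonded to C7, which is one end of a vinyl group. The product is `[H]/N=C\[N+:1](C)([O-:2])[CH:7]=C`. Here C7 sits on N1, the nitrogen has four substituents and a formal positive charge, and O2 is bonded to nitrogen alone and has a formal negative charge. The nitrogen-oxygen bond is drawn single on both sides. Two bonds change: N1-C7 forms and C7-O2 breaks. N1, O2 and C7 are the reacting atoms, and at the transition state they form a ring of three atoms. The vinyl carbon thus moves from one atom to its direct neighbour, and a neutral molecule turns into one with separated formal charges.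

How high is the climb for this molecule itself? On the convention, what follows is electronic energy at ωB97M-V/def2-TZVP on geometries from B3LYP-D3(BJ)/def2-SVP in the gas phase wherever nothing else is named, with each barrier counted from the minimum at the reactant end of the path. The search for the saddle point ends with a barrier of 58.6 kcal/mol in electronic energy above the minimum at the reactant end of the path at ωB97M-V/def2-TZVP//B3LYP-D3(BJ)/def2-SVP in the gas phase. For the change from reactant to product the calculation finds a reaction energy of 30.6 kcal/mol in electronic energy between the minima at the two ends of the path at ωB97M-V/def2-TZVP//B3LYP-D3(BJ)/def2-SVP in the gas phase.

Which reactions can serve as a yardstick, and by what do they belong together? The class is defined by the bonds that form and break (N1-C7 forms, and C7-O2 breaks), by one reactant molecule and by the RGD1 data set, computed anew at B3LYP-D3(BJ)/def2-SVP; nothing else is shared by rule. The numbers of the class are counted over the 32 reactions of this class from the RGD1 data set that we have computed anew, each with a path of our own that joins its two ends. The anchor taken from these reactions is a median barrier of the class of 52.5 kcal/mol in electronic energy above the minimum at the reactant end of the path. Toward the upper end of the spread stands a 90th-percentile barrier of the class of 74.7 kcal/mol. The energy balance of the group is described by a median reaction energy of the class of 21.4 kcal/mol in electronic energy.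

What does the card say for the present molecule when this molecule is left aside? As computed, the class card's estimate of 52.5 kcal/mol for the barrier in electronic energy above the minimum at the reactant end of the path at ωB97M-V/def2-TZVP//B3LYP-D3(BJ)/def2-SVP in the gas phase, made without this reaction, came out 6.1 kcal/mol too low. How good is such an estimate across the group? The test of the card yields a mean absolute error of 7.2 kcal/mol for the card's own estimate of the barrier in electronic energy (the median of the other members), each member left out in turn, and for 28% of the members the left-out estimate lies within two kcal/mol of the calculated barrier.

Where do the two changing bonds stand at the saddle point? The group supplies a 10th-percentile N1-C7 length of 1.55 Å at the transition states of the class and a median C7-O2 length of 1.76 Å. For the bond to nitrogen, the class card's estimate of 1.71 Å for N1-C7 at the transition state, made without this reaction, came out 0.12 Å too long. For the bond to oxygen, the class card's estimate of 1.80 Å for C7-O2 at the transition state, made without this reaction, came out 0.15 Å too long. The optimised saddle point of this reaction has lengths of 1.59 Å for N1-C7 and 1.65 Å for C7-O2 at the transition state. To judge how far the bonds have changed, bond orders are Wiberg bond orders in the IAO basis, at B3LYP-D3(BJ)/def2-SVP. By that measure, N1-C7 is further along than C7-O2 at the transition state, and the transition state is late.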